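We start at the reactant end of the path, with both partners on the board. Here is the reaction as drawn: `CCC/[C:4](C)=[S+:8]/[O-:3].C[C:7]#[C:2]Br>>CCC[C@@:4]1(C)[S:8][O:3][C:7](C)=[C:2]1Br`. The step drawn here, read from left to right, is a 1,3-dipolar cycloaddition of a sulfine (a thiocarbonyl oxide) to an alkyne.

Let us read the left side. C4 carries a methyl group and a propyl chain, and it is double-bonded to S8. S8 bears a formal positive charge and is joined to O3, which bears a formal negative charge. In the other partner, C7 and C2 are linked by a triple bond; C7 carries a methyl group and C2 carries bromine.

Now the right side. We see a ring of five atoms, running C4, S8, O3, C7, C2 and back to C4. Two bonds form: C4-C2 and O3-C7. As drawn, C4 ends up bonded to the carbon with the bromine, and O3 to the carbon with the methyl group. C4-S8 drops to a single bond. C2-C7 is drawn as a triple bond on the left and as a double bond on the right. S8 and O3 are joined on both sides of the arrow, and the formal charges are gone from the right side. C4 is a stereocentre in the drawn product, with four different groups on it.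

We want numbers next, so we fix our conventions. The level is B3LYP-D3(BJ)/def2-SVP in the gas phase and the energies are given in electronic energy, unless something else is named; a barrier is counted from the complex of the two partners. By bond order is meant the Wiberg bond order in the IAO basis.

We write C4-C2 and O3-C7 at the top of the board and follow those two distances along the path. What are the two distances at a point on the climb, and what is the energy there? In the calculation, at 27% of the stretch of the path in which the bonds change the electronic energy at B3LYP-D3(BJ)/def2-SVP in the gas phase is 20.2 kcal/mol above the complex of the two partners, with C4-C2 at 2.42 Å (bond order 0.19), O3-C7 at 2.27 Å (0.19).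

Where on the path does the transition state lie? The transition state comes at 35% of the stretch of the path in which the bonds change. Judged by how far the bond changes have come, the transition state is early.

How high is the barrier? The climb comes out as a 21.2 kcal/mol barrier in electronic energy above the complex of the two partners at B3LYP-D3(BJ)/def2-SVP in the gas phase, beside a 27.6 kcal/mol barrier in electronic energy above the complex of the two partners at ωB97M-V/def2-TZVP//B3LYP-D3(BJ)/def2-SVP in the gas phase. Along the path the bonds change in one stage.

We go on along the path and return to C4-C2 and O3-C7. What do they look like at a point beyond the transition state? On the computed path, at 77% of the stretch of the path in which the bonds change the electronic energy at B3LYP-D3(BJ)/def2-SVP in the gas phase is 10.3 kcal/mol below the complex of the two partners, with C4-C2 at 1.81 Å (bond order 0.83), O3-C7 at 1.70 Å (0.80). The point at 77% of that stretch is not the path's end: its energy stands 46.8 kcal/mol above the minimum at the product end of the path. The calculation gives a -57.1 kcal/mol reaction energy in electronic energy between the minima at the two ends of the path at B3LYP-D3(BJ)/def2-SVP in the gas phase. The def2-SVP basis is too small for the bonds of oxidised sulfur. On the same geometries the more reliable ωB97M-V/def2-TZVP gives this step a reaction energy of -50.3 kcal/mol.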